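In the sulfine `C[C:3](C)=[S+:7][O-:2]`, C3 carries two methyl groups and is drawn with a double bond to S7; S7 bears a formal positive charge, and O2, attached to S7, a formal negative charge. In the alkyne `COC(=O)[C:5]#[C:8]C(F)(F)F`, C5 carries the ester group and C8 the trifluoromethyl group. The step as drawn is `C[C:3](C)=[S+:7][O-:2].COC(=O)[C:5]#[C:8]C(F)(F)F>>COC(=O)[C:5]1=[C:8](C(F)(F)F)[O:2][S:7][C:3]1(C)C`. As drawn, from left to right, this step is a 1,3-dipolar cycloaddition of a sulfine (a thiocarbonyl oxide) to an alkyne. The two bonds that form are C3-C5 and O2-C8. C3-S7 drops to a single bond, and C5-C8, a triple bond on the left, is a double bond on the right. The product holds a ring of five atoms: C3, C5, C8, O2 and S7.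

The saddle point and the minima on both sides were optimised at B3LYP-D3(BJ)/def2-SVP in gas phase, and every other level here is a single point on those geometries. How high is the barrier at each level, what reaction energy stands beside it, and how far do the numbers differ from level to level? The level is B3LYP-D3(BJ)/def2-SVP in the gas phase and the energies are given in electronic energy, unless something else is named; a barrier is counted from the separated molecules. The geometry's own level comes first, and there the step has a barrier of 2.7 kcal/mol in electronic energy above the separated molecules at B3LYP-D3(BJ)/def2-SVP in the gas phase. Across the whole step, the calculation finds a -67.3 kcal/mol reaction energy in electronic energy between the separate, relaxed molecules of the two sides at B3LYP-D3(BJ)/def2-SVP in the gas phase.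

The first single point gives the step a barrier of 13.5 kcal/mol in electronic energy above the separated molecules at B3LYP/6-31G(d)//B3LYP-D3(BJ)/def2-SVP in the gas phase. Beside it stands a -55.5 kcal/mol reaction energy in electronic energy between the separate, relaxed molecules of the two sides at B3LYP/6-31G(d)//B3LYP-D3(BJ)/def2-SVP in the gas phase. The shift for the barrier can now be stated: in electronic energy in the gas phase, the change from B3LYP-D3(BJ)/def2-SVP to B3LYP/6-31G(d)//B3LYP-D3(BJ)/def2-SVP raises the barrier, counted from the separated molecules, by 10.8 kcal/mol.

The two remaining levels share one functional and differ in basis set. Next comes a barrier of 6.5 kcal/mol in electronic energy above the separated molecules at M06-2X/6-311+G(d,p)//B3LYP-D3(BJ)/def2-SVP in the gas phase. The two sides of the reaction are then separated by a -66.7 kcal/mol reaction energy in electronic energy between the separate, relaxed molecules of the two sides at M06-2X/6-311+G(d,p)//B3LYP-D3(BJ)/def2-SVP in the gas phase. For this single point, in electronic energy in the gas phase, the change from B3LYP-D3(BJ)/def2-SVP to M06-2X/6-311+G(d,p)//B3LYP-D3(BJ)/def2-SVP raises the barrier, counted from the separated molecules, by 3.9 kcal/mol. The last single point yields a barrier of 13.4 kcal/mol in electronic energy above the separated molecules at M06-2X/def2-TZVP//B3LYP-D3(BJ)/def2-SVP in the gas phase. With it goes a -55.2 kcal/mol reaction energy in electronic energy between the separate, relaxed molecules of the two sides at M06-2X/def2-TZVP//B3LYP-D3(BJ)/def2-SVP in the gas phase. Its shift completes the series: in electronic energy in the gas phase, the change from B3LYP-D3(BJ)/def2-SVP to M06-2X/def2-TZVP//B3LYP-D3(BJ)/def2-SVP raises the barrier, counted from the separated molecules, by 10.7 kcal/mol.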